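The step as drawn is `[CH3:8][OH:4].COC[C:6](C1CCCC1)=[O:3]>>[CH2:8]=[O:4].COC[C@@H:6](C1CCCC1)[OH:3]`.

C8 carries the oxygen O4, and O4 carries H4, while H8 sits on C8 itself. In the other molecule, C6 is the carbonyl carbon, double-bonded to O3, and it bears a cyclopentyl group and a methoxymethyl group. The ether oxygen of that group stands one carbon away from C6. Across the arrow, H8 passes from C8 to C6, and H4 passes from O4 to O3. H8-C6 and H4-O3 form, while H8-C8 and O4-H4 break. C8-O4 rises to a double bond, and C6-O3 drops to a single bond.

The step drawn here, read from left to right, is an uncatalysed transfer of two hydrogens from an alcohol to a carbonyl group.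

How high is the saddle point of this step? Is the answer one number, and what does it depend on: the zero, the method, the surroundings?

Begin with one count. Barriers are counted from the separated molecules; unless something else is named they are given in electronic energy, in the gas phase, at ωB97M-V/def2-TZVP//B3LYP-D3(BJ)/def2-SVP. On that count the step carries a barrier of 30.0 kcal/mol in electronic energy above the separated molecules at ωB97M-V/def2-TZVP//B3LYP-D3(BJ)/def2-SVP in the gas phase.

Does the answer change with the starting point? The two molecules can meet in a complex before they react, and that complex is a zero of its own. Measured this way, the step has a barrier of 34.7 kcal/mol in electronic energy above the complex of the two partners at ωB97M-V/def2-TZVP//B3LYP-D3(BJ)/def2-SVP in the gas phase.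

How far apart do the two zeros lie at the level of the geometries? Counted from the complex of the two partners the barrier in electronic energy at B3LYP-D3(BJ)/def2-SVP in the gas phase is 9.3 kcal/mol higher than counted from the separated molecules. Keep basis-set superposition in mind: with a double-zeta basis, partners that sit close use each other's basis functions, so the complex and the saddle point both come out a few kcal/mol too low relative to the separated molecules.

What becomes of the height when the structures stay as they are and only the method changes? Keeping the structures of the saddle point and of the minima on both sides as B3LYP-D3(BJ)/def2-SVP gave them, the barrier in electronic energy above the separated molecules in the gas phase is 20.7 kcal/mol at B3LYP-D3(BJ)/def2-SVP, 29.8 kcal/mol at B3LYP/6-31G(d), 24.6 kcal/mol at B3LYP-D3(BJ)/6-31G(d), 24.2 kcal/mol at ωB97X-D/def2-SVP and 30.0 kcal/mol at ωB97M-V/def2-TZVP. One at a time, going from B3LYP-D3(BJ)/def2-SVP to B3LYP/6-31G(d)//B3LYP-D3(BJ)/def2-SVP, in electronic energy in the gas phase, raises the barrier, counted from the separated molecules, by 9.1 kcal/mol, and going from B3LYP-D3(BJ)/def2-SVP to B3LYP-D3(BJ)/6-31G(d)//B3LYP-D3(BJ)/def2-SVP, in electronic energy in the gas phase, raises the barrier, counted from the separated molecules, by 3.9 kcal/mol. In the same manner, going from B3LYP-D3(BJ)/def2-SVP to ωB97X-D/def2-SVP//B3LYP-D3(BJ)/def2-SVP, in electronic energy in the gas phase, raises the barrier, counted from the separated molecules, by 3.5 kcal/mol.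

And a continuum around the molecules? Going from the gas phase to a conductor-like polarizable continuum model of acetonitrile at B3LYP-D3(BJ)/def2-SVP, in electronic energy, raises the barrier, counted from the separated molecules, by 2.6 kcal/mol, and going from the gas phase to the SMD (solvation model based on density) continuum model of acetonitrile at B3LYP-D3(BJ)/def2-SVP, in electronic energy, raises the barrier, counted from the separated molecules, by 1.9 kcal/mol. In the second solvent, going from the gas phase to a conductor-like polarizable continuum model of toluene at B3LYP-D3(BJ)/def2-SVP, in electronic energy, raises the barrier, counted from the separated molecules, by 1.5 kcal/mol, and going from the gas phase to the SMD (solvation model based on density) continuum model of toluene at B3LYP-D3(BJ)/def2-SVP, in electronic energy, raises the barrier, counted from the separated molecules, by 1.2 kcal/mol.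

Where does the step lead? The step has a reaction energy of 8.2 kcal/mol in electronic energy between the minima at the two ends of the path at B3LYP-D3(BJ)/def2-SVP in the gas phase. It also has a reaction energy of 6.8 kcal/mol in electronic energy between the minima at the two ends of the path at ωB97M-V/def2-TZVP//B3LYP-D3(BJ)/def2-SVP in the gas phase.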